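`N#CC[C:9](CC#N)=[C:5]=O.[CH:7]#[CH:6]`

Notes to self on this one. C9 carries two cyanomethyl groups and a double bond to C5, and C5 carries the carbonyl oxygen. On the other side there is bare acetylene, with one hydrogen on each of C7 and C6 and a triple bond between them. The step as drawn: `N#CC[C:9](CC#N)=[C:5]=O.[CH:7]#[CH:6]>>N#CC[C:9]1(CC#N)[C:5](=O)[CH:7]=[CH:6]1`. The step drawn here, read from left to right, is a [2+2] cycloaddition of a ketene with an alkyne to a cyclobutenone. Reading the labels, C9-C6 forms and C5-C7 forms, so C9, C5, C7 and C6 end up in a four-membered ring. C9-C5 drops to a single bond. C5 keeps its double bond to oxygen, and C7 and C6 end up joined by a double bond in the ring. The cyano groups stand one carbon away from C9 and their triple bonds stay as drawn.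

What would one expect from these structures alone? The forecaster reasoned that the alkyne would donate into a positively polarized C5, so C5-C7 should form first. C9-C6 should lag and close only behind the transition state, and that would give a path in two stages. The forecaster judged that the transition state would be central, with the first bond advanced and the second still long. Acetylene should be a sluggish partner. The cyano-bearing arms should make C5 more electrophilic. The forecaster expected a barrier that balanced these two effects.

Convention first: what follows is electronic energy at B3LYP-D3(BJ)/def2-SVP in the gas phase wherever nothing else is named, with each barrier counted from the complex of the two partners. For the bonds, the bond orders are of Wiberg's kind, in the IAO basis and the charges are IAO charges.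

Where does the transition state lie? The transition state comes at 30% of the stretch of the path in which the bonds change. Now to C9-C6 and C5-C7: 30% into the stretch of the path in which the bonds change, the electronic energy at B3LYP-D3(BJ)/def2-SVP in the gas phase stands at 26.1 kcal/mol above the complex of the two partners; C9-C6 is 2.68 Å long (bond order 0.23), C5-C7 is 1.68 Å long (0.64).

How high is the barrier? The calculation arrives at a barrier in electronic energy above the complex of the two partners at ωB97M-V/def2-TZVP//B3LYP-D3(BJ)/def2-SVP in the gas phase that comes to 32.0 kcal/mol. Beside it stands a barrier in electronic energy above the complex of the two partners at B3LYP-D3(BJ)/def2-SVP in the gas phase that comes to 26.1 kcal/mol. The blind forecast of 30.0 kcal/mol for the barrier in electronic energy above the complex of the two partners at B3LYP-D3(BJ)/def2-SVP in the gas phase lies 3.9 kcal/mol over the calculated value.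

Do the two new bonds change together or one after the other? The blind forecast that C5-C7 would change before C9-C6 along the path holds: along the path C9-C6 lags behind C5-C7. In numbers, C5-C7 reaches half of its change at 25% of the stretch of the path in which the bonds change, and C9-C6 reaches half of its change at 53% of that stretch.

How far have the forming bonds come at the transition state? The blind forecast that the transition state would be central holds: the two forming bonds have made 43% of their change in bond order at the transition state, on average: by that measure (under 40% early, over 60% late) it is central; where it lies on the way, in per cent of the stretch, is another measure.

How many stages does the path have? The blind forecast that the path would run in two stages does not hold: the path has a single stage.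

Next stop, C9-C6 and C5-C7 again: 98% into the stretch of the path in which the bonds change, the electronic energy at B3LYP-D3(BJ)/def2-SVP in the gas phase stands at 8.7 kcal/mol below the complex of the two partners; C9-C6 is 1.66 Å long (bond order 0.91), C5-C7 is 1.49 Å long (0.99). At 98% of that stretch the path is not yet at its end: the energy there lies 33.4 kcal/mol above the minimum at the product end of the path. The calculation gives a reaction energy of -42.1 kcal/mol in electronic energy between the minima at the two ends of the path at B3LYP-D3(BJ)/def2-SVP in the gas phase.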